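`Fc1cccc([C@H:3]2[CH2:1][CH:6]=[N:4]2)c1`

How far does C1-C3 stretch at the top of the climb in this step?

Here is the step as drawn: `Fc1cccc([C@H:3]2[CH2:1][CH:6]=[N:4]2)c1>>Fc1cccc(/[CH:3]=[N:4]/[CH:6]=[CH2:1])c1`.

As drawn, from left to right, this step is a four-electron ring opening of a 1-azetine.

Start with the left-hand structure. The four-membered ring runs C1, C3, N4, C6 and back to C1. C1 is a methylene carbon between C3 and C6. C6 carries one hydrogen and a double bond to N4. C3 carries one hydrogen and a benzene ring with a fluorine at its meta position. Now compare the right-hand structure, an open chain. C1-C3 breaks. C1-C6 rises to a double bond, N4-C3 rises to a double bond, and C6-N4 drops to a single bond. The aryl group stays on C3, one end of the breaking bond.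

That leaves three questions. Does the breaking bond pull apart on its own, or do the other three bonds move with it? Does either end of it pick up charge? And what does the whole change cost?

The ring starts with a C1-C3 distance of 1.57 Å at the reactant end of the path, and the optimised saddle point shows a C1-C3 distance of 2.09 Å at the transition state. Charges are IAO charges and bond orders are Wiberg bond orders in the IAO basis, at B3LYP-D3(BJ)/def2-SVP. C1-C3 has covered 44% of the way to its product bond order at the transition state. The saddle point leaves C1-C3 with a bond order of 0.57. Alongside it stand C1-C6 with a bond order of 1.31, N4-C3 with a bond order of 1.26 and C6-N4 with a bond order of 1.63.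

Now the two ends of the breaking bond. The calculation has a charge of -0.29 e on C1 at the reactant end of the path beside a charge of 0.01 e on C3. At the saddle point come a charge of -0.35 e on C1 at the transition state and a charge of 0.03 e on C3.

Where does this point lie between the two structures? The transition state is central. As for the course of the path, the path has a single stage.

Now the cost. Unless something else is named, an energy here is an electronic energy at ωB97M-V/def2-TZVP on geometries from B3LYP-D3(BJ)/def2-SVP in the gas phase, and a barrier is counted from the reactant at its lowest located minimum. The calculation gives a barrier in electronic energy above the reactant at its lowest located minimum at ωB97M-V/def2-TZVP//B3LYP-D3(BJ)/def2-SVP in the gas phase that comes to 30.2 kcal/mol. The open chain ends the step with a -8.9 kcal/mol reaction energy in electronic energy between the separate, relaxed molecules of the two sides at ωB97M-V/def2-TZVP//B3LYP-D3(BJ)/def2-SVP in the gas phase.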